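In `N/[C:2](O)=[C:5](\N)[C:1](=[O:6])[CH3:7]` the carbonyl carbon C1 carries the oxygen O6 and the methyl carbon C7, and it is joined to C5. C5 bears an amino group and is drawn with a double bond to C2, which in turn carries an amino group and a hydroxyl group. The product `N[C@@:2](O)([C:5](N)=[C:1]=[O:6])[CH3:7]` keeps every one of these heteroatom groups on its carbon; what has changed place is the methyl group. C7-C1 breaks and C7-C2 forms, so the methyl carbon passes from one end of the three-carbon chain C1, C5, C2 to the other end. C2 thereby becomes a carbon with four single bonds, to methyl, amino, hydroxyl and C5, and C2-C5 drops to a single bond. C1, left with two neighbours, is drawn as the central carbon of a cumulated unit: C5-C1 rises to a double bond, while O6 stays doubly bonded to C1 in both drawings. At the saddle point the atoms C7, C1, C5 and C2 form a four-membered ring of reacting atoms, and O6 lies outside that ring.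

The saddle point and the minima on both sides were optimised at B3LYP-D3(BJ)/def2-SVP in the gas phase; every other level enters as a single point on those structures. Two questions are open. How high is the barrier for moving a methyl group across this chain? How far does that number differ among the levels applied to this saddle point? As a convention, energies are given in electronic energy at B3LYP-D3(BJ)/def2-SVP in the gas phase, unless something else is named, and a barrier is counted from the minimum at the reactant end of the path.

At the level of the optimisation the step has a 72.7 kcal/mol barrier in electronic energy above the minimum at the reactant end of the path at B3LYP-D3(BJ)/def2-SVP in the gas phase. Next in the series comes a 73.1 kcal/mol barrier in electronic energy above the minimum at the reactant end of the path at B3LYP/def2-SVP//B3LYP-D3(BJ)/def2-SVP in the gas phase. The third entry is a 73.6 kcal/mol barrier in electronic energy above the minimum at the reactant end of the path at M06-2X/def2-TZVP//B3LYP-D3(BJ)/def2-SVP in the gas phase. The fourth entry is a 72.3 kcal/mol barrier in electronic energy above the minimum at the reactant end of the path at ωB97M-V/def2-TZVP//B3LYP-D3(BJ)/def2-SVP in the gas phase.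

The reaction energies are taken in the same order of levels. The optimisation level yields a 26.2 kcal/mol reaction energy in electronic energy between the minima at the two ends of the path at B3LYP-D3(BJ)/def2-SVP in the gas phase. It is accompanied by a 26.5 kcal/mol reaction energy in electronic energy between the minima at the two ends of the path at B3LYP/def2-SVP//B3LYP-D3(BJ)/def2-SVP in the gas phase. The computed value for the third level is a 21.5 kcal/mol reaction energy in electronic energy between the minima at the two ends of the path at M06-2X/def2-TZVP//B3LYP-D3(BJ)/def2-SVP in the gas phase. For the fourth level the step has a 21.2 kcal/mol reaction energy in electronic energy between the minima at the two ends of the path at ωB97M-V/def2-TZVP//B3LYP-D3(BJ)/def2-SVP in the gas phase.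

There remain the shifts of the barrier against the level of the geometry. In electronic energy in the gas phase, the change from B3LYP-D3(BJ)/def2-SVP to B3LYP/def2-SVP//B3LYP-D3(BJ)/def2-SVP moves the barrier, counted from the minimum at the reactant end of the path, by 0.4 kcal/mol, which counts as about the same. In electronic energy in the gas phase, the change from B3LYP-D3(BJ)/def2-SVP to M06-2X/def2-TZVP//B3LYP-D3(BJ)/def2-SVP moves the barrier, counted from the minimum at the reactant end of the path, by 1.0 kcal/mol, which counts as about the same. In electronic energy in the gas phase, the change from B3LYP-D3(BJ)/def2-SVP to ωB97M-V/def2-TZVP//B3LYP-D3(BJ)/def2-SVP moves the barrier, counted from the minimum at the reactant end of the path, by 0.3 kcal/mol, which counts as about the same.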